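On the three-nitrogen chain of the azimine `CC(=O)[N-:6]/[N+:8](C)=[N:4]/C`, an acetyl group sits on N6, which carries the formal negative charge. A methyl group sits on the central atom N8, which carries the formal positive charge, and another methyl group sits on N4 at the other end of the chain. N8 is joined to N4 by a double bond and to N6 by a single bond. In the alkene `CO[C:2](C)=[CH2:3]`, C2 carries a methoxy group and a methyl group, and C3 is a methylene end with two hydrogens. The reaction as drawn is `CC(=O)[N-:6]/[N+:8](C)=[N:4]/C.CO[C:2](C)=[CH2:3]>>CO[C@@:2]1(C)[N:4](C)[N:8](C)[N:6](C(C)=O)[CH2:3]1`. As drawn, from left to right, this step is a 1,3-dipolar cycloaddition of an azimine to an alkene.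

The two ends of the chain, N4 and N6, are the nitrogens that react, with N8 between them, and the two alkene carbons C2 and C3 are their partners. Two bonds form. N4-C2 joins the methyl-bearing nitrogen to the carbon with the methoxy and methyl groups, and N6-C3 joins the acetyl-bearing nitrogen to the methylene end. N4-N8 drops to a single bond, and C2-C3 drops to a single bond. The nitrogen-nitrogen link on the acetyl side is a single bond on both sides of the arrow, and the two formal charges are absent from the product. The acetyl group, the methoxy group and the three methyl groups keep their places on their atoms. The product `CO[C@@:2]1(C)[N:4](C)[N:8](C)[N:6](C(C)=O)[CH2:3]1` is a new five-membered ring of three nitrogens in a row and two carbons. C2 is now a ring carbon with four different neighbours, and the product is drawn with a defined configuration at that centre.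

The geometries come from B3LYP-D3(BJ)/def2-SVP; the barriers, electronic energies in the gas phase, count from the separated molecules. The transition state computed for this step is the exo one. Endo and exo go by the alkene's methyl group here, and not by its ether group. This step's barrier reads 11.0 kcal/mol at B3LYP-D3(BJ)/def2-SVP and 19.7 kcal/mol at ωB97M-V/def2-TZVP, a move by +8.7 kcal/mol. Its class, 154 steps computed alike, has a median of +7.6 kcal/mol for that change, with eight of ten from +5.4 kcal/mol to +9.5 kcal/mol: this step lies inside that span. In eight of ten or more of these steps the class's median, added to the barrier at B3LYP-D3(BJ)/def2-SVP, gave the barrier at ωB97M-V/def2-TZVP to within 2.2 kcal/mol: on a next step of the class computed alike allow for that much. On this step itself 11.0 kcal/mol with the median added gives 18.6 kcal/mol, 1.1 kcal/mol from the 19.7 kcal/mol at ωB97M-V/def2-TZVP: within that allowance.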